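`Cc1c[c:9]([CH3:8])[nH:5]c1`

Three atoms make up the ring in which everything happens at the saddle point: the ring nitrogen N5, the ring carbon C9 next to it, and the methyl carbon C8. In the starting pyrrole `Cc1c[c:9]([CH3:8])[nH:5]c1` the methyl group C8 sits on C9, and N5 carries a hydrogen. In the product `CC1=C[NH+:5]([CH3:8])[C-:9]=C1` the same methyl group sits on N5, which now bears a formal positive charge, while C9 is left with a formal negative charge and no substituent. Reading the two drawings side by side, C8-C9 breaks and C8-N5 forms: the methyl group walks from carbon to the neighbouring nitrogen.

As a bench chemist I want to know what such a shift costs, and a cost is always a number at some level. The saddle point and the minima on both sides of it were optimised at B3LYP-D3(BJ)/def2-SVP; the other levels are single points on those geometries. For what comes next, energies are given in electronic energy at B3LYP-D3(BJ)/def2-SVP in the gas phase, unless something else is named, and a barrier is counted from the minimum at the reactant end of the path.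

How high is the climb at the geometry's own level? The calculation gives a barrier of 114.0 kcal/mol in electronic energy above the minimum at the reactant end of the path at B3LYP-D3(BJ)/def2-SVP in the gas phase. Where does the product end lie? The calculation puts it at an 84.5 kcal/mol reaction energy in electronic energy between the minima at the two ends of the path at B3LYP-D3(BJ)/def2-SVP in the gas phase.

How does the number move when the level changes? Taking the closest name to begin with, the calculation gives a barrier of 115.1 kcal/mol in electronic energy above the minimum at the reactant end of the path at B3LYP/def2-SVP//B3LYP-D3(BJ)/def2-SVP in the gas phase. Set against the geometry's own level, going from B3LYP-D3(BJ)/def2-SVP to B3LYP/def2-SVP//B3LYP-D3(BJ)/def2-SVP, in electronic energy in the gas phase, raises the barrier, counted from the minimum at the reactant end of the path, by 1.1 kcal/mol. For the product end this level gives an 85.4 kcal/mol reaction energy in electronic energy between the minima at the two ends of the path at B3LYP/def2-SVP//B3LYP-D3(BJ)/def2-SVP in the gas phase.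

Then comes the level with the other name and the other basis set, where the calculation gives a barrier of 110.9 kcal/mol in electronic energy above the minimum at the reactant end of the path at ωB97M-V/def2-TZVP//B3LYP-D3(BJ)/def2-SVP in the gas phase. The product end comes out there as a 79.4 kcal/mol reaction energy in electronic energy between the minima at the two ends of the path at ωB97M-V/def2-TZVP//B3LYP-D3(BJ)/def2-SVP in the gas phase. As for the barrier, going from B3LYP-D3(BJ)/def2-SVP to ωB97M-V/def2-TZVP//B3LYP-D3(BJ)/def2-SVP, in electronic energy in the gas phase, lowers the barrier, counted from the minimum at the reactant end of the path, by 3.1 kcal/mol.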